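`CCC(=O)[C:10](=[O:8])[CH:3]=[C:1]=[O:4].FC(F)(F)[CH:7]=[O:2]`

Start with what you can read straight off the drawing. In the ketene, C10 carries the ketone oxygen O8 and a propanoyl group. C3 is the carbon between C10 and C1, and C1 is the central carbon of the ketene, double-bonded to O4. In the aldehyde, C7 carries the trifluoromethyl group and the oxygen O2. Here is the step as drawn: `CCC(=O)[C:10](=[O:8])[CH:3]=[C:1]=[O:4].FC(F)(F)[CH:7]=[O:2]>>CCC(=O)[C:10]1=[CH:3][C:1](=[O:4])[O:2][C@H:7](C(F)(F)F)[O:8]1`. The step drawn here, read from left to right, is a [4+2] cycloaddition of an alpha-oxoketene with a carbonyl compound to a 1,3-dioxin-4-one.

Which bonds must form? You can see two, O8-C7 and C1-O2. The product as drawn has a six-membered ring holding two oxygens. In that ring C10-C3 rises to a double bond, while C1-C3, O2-C7 and O8-C10 drop to single bonds.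

Now take the reasoning of a forecaster who saw the structures alone. The forecaster reasoned that C1 would be strongly electrophilic and that O2 would be the natural nucleophile. The forecaster concluded that C1-O2 should change before O8-C7. The trifluoromethyl group should then make C7 very electron poor and the closure at C7 easy. The path would thus run in two stages, oxygen attack on C1 and then ring closure at C7. The forecaster reasoned that an activated ketene and a fluorinated aldehyde should react readily. The forecaster judged that the transition state should come early, with the leading bond still long and the second barely started.

Now walk along the path yourself. What follows is electronic energy at B3LYP-D3(BJ)/def2-SVP in the gas phase wherever nothing else is named, with each barrier counted from the complex of the two partners. By bond order is meant the Wiberg bond order in the IAO basis, by charge the IAO charge.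

Your eye belongs on O8-C7 and C1-O2. 24% into the stretch of the path in which the bonds change, the electronic energy at B3LYP-D3(BJ)/def2-SVP in the gas phase stands at 5.2 kcal/mol above the complex of the two partners; O8-C7 is 2.17 Å long (bond order 0.16), C1-O2 is 2.31 Å long (0.09).

Where does the transition state lie? The transition state comes at 44% of the stretch of the path in which the bonds change. The blind forecast that the transition state would be early holds: judged by how far the bond changes have come at the transition state, 23% on average (under 40% early, over 60% late), the transition state is early; the per cent of the stretch says where it lies on the way, which is another measure.

How high is that transition state? The calculation arrives at a barrier in electronic energy above the complex of the two partners at ωB97M-V/def2-TZVP//B3LYP-D3(BJ)/def2-SVP in the gas phase that comes to 9.2 kcal/mol. Beside it stands a barrier in electronic energy above the complex of the two partners at B3LYP-D3(BJ)/def2-SVP in the gas phase that comes to 6.1 kcal/mol. The blind forecast of 12.0 kcal/mol for the barrier in electronic energy above the complex of the two partners at B3LYP-D3(BJ)/def2-SVP in the gas phase was 5.9 kcal/mol too high.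

Do O8-C7 and C1-O2 change one after the other, or together? The blind forecast that C1-O2 would change before O8-C7 along the path does not hold: along the path O8-C7 and C1-O2 change together. O8-C7 is half changed at 64% of the stretch of the path in which the bonds change, and C1-O2 is half changed at 68% of that stretch. As for the shape of the path, the blind forecast that the path would run in two stages does not hold: the path runs in one stage.

Look again at O8-C7 and C1-O2. 51% into the stretch of the path in which the bonds change, the electronic energy at B3LYP-D3(BJ)/def2-SVP in the gas phase stands at 5.9 kcal/mol above the complex of the two partners; O8-C7 is 1.96 Å long (bond order 0.32), C1-O2 is 2.01 Å long (0.26).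

At 51% of that stretch the path is not yet at its end: the energy there lies 29.2 kcal/mol above the minimum at the product end of the path. The path has a -23.3 kcal/mol reaction energy in electronic energy between the minima at the two ends of the path at B3LYP-D3(BJ)/def2-SVP in the gas phase.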